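Both reactions share one frame, drawn for the acetoxymethyl member as `CC/[N:3]=[C:7](\C)[O:9][C:5](=O)COC(C)=O>>CC[N:3]([C:7](C)=[O:9])[C:5](=O)COC(C)=O` and for the cyano member as `CC/[N:3]=[C:7](\C)[O:9][C:5](=O)C#N>>CC[N:3]([C:7](C)=[O:9])[C:5](=O)C#N`. In each reactant N3 carries an ethyl group and is doubly bonded to C7, C7 carries a methyl group, and O9 links C7 to the carbonyl carbon C5. The same bonds are at stake in each: N3-C5 forms and O9-C5 breaks, while C7-O9 rises to a double bond and C7-N3 drops to a single bond.

What differs? Only the group on C5: acetoxymethyl in one member, cyano in the other. C5 is the atom at which one bond forms and another breaks, and the change stands directly on it.

What does this change do to the barrier? The level is ωB97M-V/def2-TZVP//B3LYP-D3(BJ)/def2-SVP in the gas phase, the energies are given in electronic energy and a barrier is counted from the reactant at its lowest located minimum, unless something else is named. In the calculation, from the acetoxymethyl member to the cyano member the barrier in electronic energy above the reactant at its lowest located minimum at ωB97M-V/def2-TZVP//B3LYP-D3(BJ)/def2-SVP in the gas phase goes down by 2.4 kcal/mol, from 18.3 kcal/mol to 15.9 kcal/mol.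

What do the two transition states look like at C5, where the group was changed? Take the new bond to nitrogen: N3-C5 at the transition state of the cyano member, 1.81 Å, is shorter than that bond at the transition state of the acetoxymethyl member, 1.85 Å. Then the bond that breaks: O9-C5 at the transition state of the cyano member, 1.62 Å, is shorter than that bond at the transition state of the acetoxymethyl member, 1.66 Å.

How evenly do the two bonds change? Charges are IAO charges and bond orders are Wiberg bond orders in the IAO basis, at B3LYP-D3(BJ)/def2-SVP. For the acetoxymethyl member the optimised structure gives an answer: O9-C5 and N3-C5 are about equally far along at the transition state of the acetoxymethyl member. And where does each transition state stand between reactant and product? The transition state is central in both members.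

How is charge spread over the reacting atoms? The charge on N3 at the transition state of the cyano member, -0.23 e, is more positive than that at the transition state of the acetoxymethyl member, -0.26 e, while the charge on C5 at the transition state of the acetoxymethyl member, 0.49 e, and that at the transition state of the cyano member, 0.48 e, are about the same.

Where does each step end? Each product has N3 bonded to both C5 and C7, and C7 is now a carbonyl carbon. The computed result for the two products is that the reaction energy in electronic energy between the reactant and the product, each at its lowest located minimum at ωB97M-V/def2-TZVP//B3LYP-D3(BJ)/def2-SVP in the gas phase for the cyano member, -20.9 kcal/mol, is lower than that for the acetoxymethyl member, -18.0 kcal/mol.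

One pair of energies remains, from the method that gave the geometries. The barrier in electronic energy above the reactant at its lowest located minimum at B3LYP-D3(BJ)/def2-SVP in the gas phase for the acetoxymethyl member, 15.9 kcal/mol, and that for the cyano member, 16.0 kcal/mol, are about the same.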